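Let us start with what is drawn on the board. The reactant is `[H]/[N:8]=[CH:4]\[C:7](=C)[CH2:5][NH2:9]`. At one end sits an imine nitrogen, N8, double-bonded to C4. C4 is attached to C7, and C7 carries an exocyclic methylene group as well as the methylene carbon C5. C5 in turn bears the amino nitrogen N9, and H9 is one of the hydrogens on N9. If we count round, H9, N9, C5, C7, C4 and N8 are six atoms, and these make up the ring of six atoms at the transition state.

Now the bookkeeping. N8-H9 forms. N9-H9 breaks, and C5-C7 breaks as well. C5-N9 rises to a double bond, C7-C4 rises to a double bond, and C4-N8 drops to a single bond. What falls out are two fragments, `C=N` and `C=[C:7]=[CH:4][NH2:8]`; in the second, C7 stands in the middle of two cumulated double bonds.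

What would one expect from these structures alone? The forecaster reasoned that the amino group should be a poor giver of hydrogen and that N8 should be only a moderately basic receiver. It reasoned that the cumulated product should be costly, so the step was expected to run against the energy and the barrier was expected to be high. From that the forecaster inferred that the transition state would be late. Within the hydrogen transfer, the forecaster expected N9-H9 to change before N8-H9, since the donor bond was thought to be activated as the carbon-carbon bond lengthens. And the forecaster pictured a single passage with no intermediate, in which the path would run in one stage.

Now we walk the path. Two conventions go on the board beforehand: the level is B3LYP-D3(BJ)/def2-SVP in the gas phase and the energies are given in electronic energy, unless something else is named; a barrier is counted from the minimum at the reactant end of the path. Also, charges are IAO charges and bond orders are Wiberg bond orders in the IAO basis.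

We begin at the reactant end and look at where H9 stands between its two nitrogens and at the length of the carbon-carbon bond: at 2% of the stretch of the path in which the bonds change the electronic energy at B3LYP-D3(BJ)/def2-SVP in the gas phase is 20.3 kcal/mol above the minimum at the reactant end of the path, with N8-H9 at 2.06 Å (bond order 0.02), N9-H9 at 1.02 Å (0.90), C5-C7 at 1.69 Å (0.88).

Next we move toward the middle of the stretch and keep our eyes on the same three bonds. There, at 51% of that stretch the energy is 54.7 kcal/mol, with N8-H9 at 1.49 Å (bond order 0.23), N9-H9 at 1.12 Å (0.67), C5-C7 at 2.24 Å (0.44).

How high is the top? For the crest of this path the calculation gives a barrier in electronic energy above the minimum at the reactant end of the path at B3LYP-D3(BJ)/def2-SVP in the gas phase that comes to 57.9 kcal/mol. A single-point energy on the same geometries yields a barrier in electronic energy above the minimum at the reactant end of the path at ωB97M-V/def2-TZVP//B3LYP-D3(BJ)/def2-SVP in the gas phase that comes to 64.7 kcal/mol. Where does that top lie? We find that the transition state comes at 58% of the stretch of the path in which the bonds change. At that place on the path, at the transition state, N9-H9 is less advanced than C5-C7.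

That leaves the forecast to be settled, item by item. On the height, the blind forecast of 42.0 kcal/mol for the barrier in electronic energy above the minimum at the reactant end of the path at B3LYP-D3(BJ)/def2-SVP in the gas phase lies 15.9 kcal/mol under the calculated value. The blind forecast that the transition state would be late does not hold: judged by how far the bond changes have come, the transition state is central. As for the two bonds to H9, the forecast that N9-H9 would change before N8-H9 along the path stays open: the calculation does not settle it. Concerning the course of the path as a whole, the forecast that the path would run in one stage holds: along the path the bonds change in one stage.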